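`O=[C:8]1[CH:1]=[CH:6][C@@:9]1(F)c1ccoc1`

One bond has to be broken, C8-C9, and no bond forms between atoms that were previously apart; in the same step, C8-C1 rises to a double bond, C6-C9 rises to a double bond, and C1-C6 drops to a single bond. The whole change is written `O=[C:8]1[CH:1]=[CH:6][C@@:9]1(F)c1ccoc1>>O=[C:8]=[CH:1]/[CH:6]=[C:9](/F)c1ccoc1`.

The reactant, `O=[C:8]1[CH:1]=[CH:6][C@@:9]1(F)c1ccoc1`, is a four-membered carbocyclic ketone with a double bond in the ring. Going round the ring from the carbonyl carbon C8, the atoms run C1, C6 and C9, and C9 is joined back to C8. C8 carries the ketone oxygen and no other substituent. C1 and C6 each carry one hydrogen. C9 carries the two substituents of the ring: a fluorine atom and a furan ring. The furan is attached through one of its carbons, and one further carbon separates that point of attachment from the furan oxygen. As drawn, C9 is a stereocentre, and both substituents stand directly on a reacting atom.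

The product, `O=[C:8]=[CH:1]/[CH:6]=[C:9](/F)c1ccoc1`, has no four-membered ring: its four reacting carbons form an open chain in the order C8, C1, C6, C9. The oxygen remains on C8, which is now the central carbon of a ketene group, flanked by that oxygen and by C1. The hydrogens remain on C1 and C6. The fluorine atom and the furan ring both remain on C9, which now stands at the end of the chain as an alkene carbon and is a stereocentre no more. The furan ring appears unchanged in the product, with none of its own bonds among those that change.

For this reaction's class there is a card, counted over 59 reactions that we computed ourselves; as drawn, each is an electrocyclic ring opening of a cyclobutenone to a vinylketene, and each has a path that joins its two ends; all of them have an aryl or hetaryl group as their varied group. Energies are electronic energies at ωB97M-V/def2-TZVP//B3LYP-D3(BJ)/def2-SVP in the gas phase; a barrier counts from the minimum at the reactant end of the path. From 24.1 kcal/mol to 37.2 kcal/mol run the middle eight tenths of the card's barriers; the median of all is 29.2 kcal/mol. As an estimate for a member left out, the median of the others has a mean absolute error of 4.5 kcal/mol; for 20% of the members it lies within two kcal/mol. This reaction's own estimate, made without it, is 29.2 kcal/mol. The calculation gives a barrier of 26.7 kcal/mol. This barrier lies inside the span in which eight of ten of the card's barriers lie. The estimate missed by 2.5 kcal/mol, too high; that is smaller than the card's mean error of 4.5 kcal/mol. At the saddle point, for C8-C9 the card's middle eight tenths run from 2.11 Å to 2.17 Å, the card's estimate is 2.13 Å, the calculated length 2.11 Å. The saddle point is central, judged by how far the bond changes have come.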